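The forecaster could see the two drawn structures, the list of bonds that change and the setting of the calculation. It could see no length, no bond order and no energy from the calculation.

The reactant is `O[C@@H:9]1[CH2:2]N=CO[CH2:5]1`, a six-membered ring that holds one nitrogen and one oxygen, with a hydroxyl group on C9. The product is `O/[CH:9]=[CH:2]\N=C/O[CH3:5]`, an open chain. Reading one drawing against the other, C9-C5 breaks, and that opens the ring. C2-H2 breaks and C5-H2 forms, which turns C5 into the carbon of a methyl group on oxygen. C9-C2 rises to a double bond. The reacting atoms H2, C2, C9 and C5 make up a ring of four atoms at the transition state.

The forecaster reasoned that a hydrogen handed over within a ring of only four atoms would have poor orbital overlap. It therefore expected an expensive step, dearer than a hydrogen transfer through a ring of six atoms. The forecaster thought that the hydroxyl group and the nitrogen would stabilise the developing double bond. It also expected the ring oxygen to give some help to the carbon that takes up the hydrogen. The forecaster argued that opening a six-membered ring would release little energy, so that any driving force should come from the conjugation of the open chain. It expected the two sides to lie close in energy. The forecaster concluded that a costly step between two such sides should have a central transition state. It pictured the carbon-carbon bond as stretched beyond its normal length, and it expected the new bond to hydrogen to be partly made there.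

The saddle point and the energies at B97-D3/def2-mSVP are those of the data set of Grambow, Pattanaik and Green: electronic energies with zero-point energy in the gas phase, each side as the set optimised it. The set checked that the motion of the imaginary mode fits the bonds that change and reports no path followed down from the saddle point. Bond orders (Wiberg, IAO basis) and IAO charges are ours, at B3LYP-D3(BJ)/def2-SVP on the set's geometries, as is any energy named at that level.

The geometry comes next. In the reactant the calculation gives C9-C5 at 1.53 Å in the reactant and C2-H2 at 1.10 Å. The saddle point shows C5-H2 at 1.71 Å and C2-H2 at 1.34 Å and C9-C5 at 2.38 Å at the transition state. The new bond to hydrogen stands as C5-H2 at 1.10 Å in the product. The bond orders put the same question in another way, and the calculation gives a C9-C5 bond order of 0.27 at the transition state and a C5-H2 bond order of 0.15. On how far each has come: C9-C5 stands at 73% of its change in bond order, and C5-H2 stands at 15% of its change in bond order. For the old bond to hydrogen, C2-H2 stands at 61% of its change in bond order. On the two bonds of H2: at the transition state, C5-H2 is less advanced than C2-H2. Over the whole set, the three forming and breaking bonds have made 50% of their change in bond order on average at the transition state. The carbon that receives the hydrogen carries -0.06 e on C5 in the reactant and -0.30 e on C5 at the transition state.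

Now the energies. The calculation gives a 96.3 kcal/mol barrier above the reactant. Between the two sides it gives an 11.5 kcal/mol reaction energy. At this level the calculation puts the two sides further apart than the forecaster expected, with the product the higher. For the way back it gives a reverse barrier above the product that comes to 84.7 kcal/mol.

The verdicts can be taken one by one. On the look of the transition state: the blind forecast that the transition state would be central holds: this is a central transition state. On the ring bond that opens: the blind forecast of 2.10 Å for C9-C5 at the transition state is 0.28 Å shorter than the calculated value. On the new bond to hydrogen: the forecast of 1.50 Å for C5-H2 is 0.21 Å shorter than the calculated value. On the height of the step: the blind forecast of 72.0 kcal/mol for the barrier lies 24.3 kcal/mol under the calculated value.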